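`C[C:7]#[N+:8][O-:9].C1C[C:6](=[O:1])C1`

Five atoms make up the ring in which the bonds change: C7, N8, O9, C6 and O1. The reaction as drawn is `C[C:7]#[N+:8][O-:9].C1C[C:6](=[O:1])C1>>C[C:7]1=[N:8][O:9][C:6]2(CCC2)[O:1]1`. As drawn, from left to right, this step is a 1,3-dipolar cycloaddition of a nitrile oxide to a carbonyl group. Partner A is `C[C:7]#[N+:8][O-:9]`, which bears C7, N8 and O9, and partner B is `[O:1]=[C:6]1CCC1`, which bears O1 and C6. In partner A, C7 carries a methyl group and is triple-bonded to N8, which bears a formal positive charge, while O9 bears a formal negative charge. Partner B is a four-membered carbon ring with one carbonyl group. Methylene groups flank its carbonyl carbon C6. Two bonds form, C7-O1 and O9-C6, so the five atoms close into a new ring. The triple bond C7-N8 becomes a double bond, and O1-C6 drops to a single bond. Which of the two new bonds has come further at the saddle point, and where does that point lie between reactant and product? Which partner gives electrons, and what does it cost to bend each partner into shape?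

The calculation finds C7-O1 at 1.94 Å and O9-C6 at 2.12 Å at the transition state. The finished ring has C7-O1 measuring 1.36 Å at the product end of the path and O9-C6 measuring 1.42 Å. By bond order is meant the Wiberg bond order in the IAO basis, by charge the IAO charge, at B3LYP-D3(BJ)/def2-SVP. The two new bonds show a bond order of 0.32 for C7-O1 at the transition state and a bond order of 0.30 for O9-C6. The bonds already present in the partners stand at a bond order of 2.14 for C7-N8, a bond order of 1.55 for O1-C6 and a bond order of 1.29 for N8-O9. The two forming bonds have made 31% of their change in bond order on average, and at the transition state, O9-C6 and C7-O1 are about equally far along. The optimised structure has a synchronicity of 0.97 at the transition state. As for its position, the saddle point is early, and the path has a single stage.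

Charge moves between the partners: partner A has given up 0.06 e of charge at the transition state, and partner B has taken up 0.06 e of charge at the transition state. On the orbital side, the gap from the HOMO of partner B to the LUMO of partner A at B3LYP-D3(BJ)/def2-SVP, 7.5 eV, is larger than the gap from the HOMO of partner A to the LUMO of partner B at B3LYP-D3(BJ)/def2-SVP, 6.1 eV.

The energies come next. Energies are given in electronic energy at ωB97M-V/def2-TZVP//B3LYP-D3(BJ)/def2-SVP in the gas phase, unless something else is named, and a barrier is counted from the complex of the two partners. For the bending of the partners into their saddle-point shapes, the electronic distortion energy of partner B at B3LYP-D3(BJ)/def2-SVP in the gas phase, 6.4 kcal/mol, is smaller than that of partner A, 26.7 kcal/mol. The climb comes out as a 19.4 kcal/mol barrier in electronic energy above the complex of the two partners at ωB97M-V/def2-TZVP//B3LYP-D3(BJ)/def2-SVP in the gas phase. The step ends with a reaction energy in electronic energy between the minima at the two ends of the path at ωB97M-V/def2-TZVP//B3LYP-D3(BJ)/def2-SVP in the gas phase that comes to -32.1 kcal/mol.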